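`c1cccc(/C(c2ccc3[n:3]([cH:8]2)[c:9]([c:1](n3)[NH2:5])-[c:7]2[c:10]([F:6])ccc([cH:2]2)F)=C\C(NC)=O)c1`

A five-membered ring and a six-membered ring share an edge to form a fused core with N3 at the bridgehead, and a difluorophenyl ring hangs from that core through the single bond C9-C7. The six-membered ring also carries an alkene, whose nearer carbon holds a phenyl ring and whose farther carbon holds a methyl amide. `c1cccc(/C(c2ccc3[n:3]([cH:8]2)[c:9]([c:1](n3)[NH2:5])-[c:7]2[c:10]([F:6])ccc([cH:2]2)F)=C\C(NC)=O)c1` The moving part is the bond C9-C7. The motion is a rotation about the bond between two aromatic rings, by way of the flat form. Next to the axis, N3 belongs to a fused ring, C1 bears an amino group, C2 bears a hydrogen and C10 bears a fluorine. OrbMol v2 (a neural network potential) supplied both energies and geometries.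

The forecaster read the crowding from the drawing and began with the neighbours of C9, noting that the five-membered ring splayed them outward and eased the contacts compared with a six-membered ring without removing them. In the flat form, the forecaster reasoned, F6 was pressed against the peri hydrogen H8, and that contact was taken as the main cost, softened a little as fluorine was small, H8 was polarised, the contact was partly attractive and the bond angles could fan out. H2 was pressed against the amino nitrogen and its hydrogens, including H5, which the forecaster judged a milder clash, eased by the pyramidal amino group tilting away. Flattening also gained conjugation between the electron-rich heterocycle and the aryl ring, and that gain was thought to offset part of the strain. The start was therefore pictured as clearly twisted, with an amino hydrogen able to lean toward the aryl face or the fluorine. The forecaster settled on a moderate barrier, with the rings staying slightly buckled at the top.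

The calculated path runs from the first minimum through the transition state to the second minimum. The potential stands in for ωB97M-V in def2-TZVPD. The twist of one ring against the other goes from about 50° in the first minimum to 5° in the transition state and to about 50° in the second minimum. On the twist at the start the forecaster offered 54°, which is about 4° too wide. At the transition state C1 faces C2 and N3 faces C10. At the saddle point the torsion C1-C9-C7-C10 comes to 176°. At the saddle point, where C1 meets C2, H5···H2 is down to 1.92 Å. At the saddle point, where N3 meets C10, H8···F6 is down to 1.90 Å. The axis and the angle beside it also respond. C9-C7 goes from 1.46 Å in the first minimum to 1.47 Å at the saddle point and to 1.46 Å in the second minimum. The angle C9-C7-C2 moves from 120° through 118° in the transition state to 121°. Barriers count from the starting form, in gas-phase electronic energy. The computation shows a 10.7 kcal/mol barrier. The barrier belongs to one initial conformer. The guess of 6.5 kcal/mol for the barrier was 4.2 kcal/mol too low. The end lies at 0.5 kcal/mol against the start, which counts as level. Only this passage was computed, not the one that brings C1 past C10.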